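Start with what you can read off the drawing, `C[C@:4]1(c2ccccc2F)[CH2:7][C:9](=O)[O:2]1`. C4 carries a methyl group and a fluorophenyl group, and its neighbours in the ring are the methylene C7 and the oxygen O2. C9 is the carbonyl carbon, and it links C7 to O2. Count the ring: it has four members.

How can such a ring come apart into two molecules? You cut two ring bonds that share no atom, and a ring of four offers exactly two such pairs. In the loss of a ketene, C7-C4 and O2-C9 break: `C[C@:4]1(c2ccccc2F)[CH2:7][C:9](=O)[O:2]1>>C[C:4](c1ccccc1F)=[O:2].O=[C:9]=[CH2:7]`. Here C7-C9 rises to a double bond, and C4-O2 rises to a double bond. That leaves the ketone `C[C:4](=[O:2])c1ccccc1F` and the ketene `[CH2:7]=[C:9]=O`. In the loss of carbon dioxide, C7-C9 and C4-O2 break: `C[C@:4]1(c2ccccc2F)[CH2:7][C:9](=O)[O:2]1>>C[C:4](c1ccccc1F)=[CH2:7].O=[C:9]=[O:2]`. Now C7-C4 rises to a double bond, and O2-C9 rises to a double bond. That leaves the alkene `C=C(C)c1ccccc1F` and carbon dioxide, `O=C=O`.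

Look at what has happened to the four ring bonds. The pair that breaks on one path is the pair that rises to double bonds on the other. C4 keeps its methyl and fluorophenyl groups on both paths, and the carbonyl oxygen stays on C9. What differs is where O2 and C7 end up. In the ketene loss, O2 stays on C4 and C7 stays on C9. In the carbon dioxide loss, O2 stays on C9 and C7 stays on C4.

That leaves three open questions. How high is each barrier? How far have the breaking bonds come at each saddle point? Do the two bonds of a pair move evenly?

What do you watch along each path? Two distances, and the bond orders of the two bonds that break. For the second of these, by bond order is meant the Wiberg bond order in the IAO basis, at B3LYP-D3(BJ)/def2-SVP. Take the loss of a ketene. Its saddle point shows lengths of 2.41 Å for C7-C4 and 1.62 Å for O2-C9 at the transition state of the loss of a ketene path. In terms of bond order, on average the two breaking bonds stand at 57% of their change in bond order. Now turn to the loss of carbon dioxide. Its saddle point shows lengths of 1.69 Å for C7-C9 and 2.29 Å for C4-O2 at the transition state of the loss of carbon dioxide path. Here too, in terms of bond order, on average the two breaking bonds stand at 57% of their change in bond order.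

Both paths leave the same reactant, so their heights can be set side by side. For all the energies that come now, the level is ωB97M-V/def2-TZVP//B3LYP-D3(BJ)/def2-SVP in the gas phase and the energies are given in electronic energy, unless something else is named; a barrier is counted from the reactant at its lowest located minimum. How high, then, are the two saddle points? Going from the loss of a ketene path to the loss of carbon dioxide path lowers the barrier in electronic energy above the reactant at its lowest located minimum at ωB97M-V/def2-TZVP//B3LYP-D3(BJ)/def2-SVP in the gas phase by 15.6 kcal/mol, from 55.5 kcal/mol to 39.9 kcal/mol. In the calculation, the loss of carbon dioxide path is favoured over the loss of a ketene path, of the paths computed.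

What sets the two transition states apart? Begin with the overall progress of the breaking bonds. The mean share of their change in bond order that the two breaking bonds have made at the transition state of the loss of a ketene path, 57%, and that at the transition state of the loss of carbon dioxide path, 57%, are about the same. Where does each saddle point stand along its own path? The transition state is central in both paths. How evenly do the two bonds of each pair move? The synchronicity at the transition state of the loss of carbon dioxide path, 0.51, is smaller than that at the transition state of the loss of a ketene path, 0.76. Which bond is in front within each pair? At the transition state of the loss of a ketene path, C7-C4 is further along than O2-C9, and at the transition state of the loss of carbon dioxide path, C7-C9 is less advanced than C4-O2.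

And how do the two product sides compare? The reaction energy in electronic energy between the separate, relaxed molecules of the two sides at ωB97M-V/def2-TZVP//B3LYP-D3(BJ)/def2-SVP in the gas phase on the loss of carbon dioxide path, -5.7 kcal/mol, is lower than that on the loss of a ketene path, 28.8 kcal/mol. Finally, how do the barriers look with the method that produced the geometries? The barrier in electronic energy above the reactant at its lowest located minimum at B3LYP-D3(BJ)/def2-SVP in the gas phase on the loss of carbon dioxide path, 33.1 kcal/mol, is lower than that on the loss of a ketene path, 48.7 kcal/mol.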